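The bonds to make and break stand in `CCC[C@@H:1]([CH:3]=[CH2:5])[O:6][C:9](OC)=[CH2:7]>>CCC/[CH:1]=[CH:3]\[CH2:5][CH2:7][C:9](OC)=[O:6]`. C7-C5 forms. O6-C1 breaks. I read the rest off the drawing too. C9-O6 rises to a double bond. C1-C3 rises to a double bond. C7-C9 drops to a single bond. C3-C5 drops to a single bond.

I walk round the reacting atoms: C1, C3, C5, C7, C9, O6. That makes a ring of six atoms at the transition state. C1 carries the three-carbon chain, C9 carries the methoxy group, and C5 and C7 are the two methylene ends that meet.

All four paths share these bond changes. The fork lies in the names. Two paths go through a chair and two through a boat. Each shape leads to either alkene. The Z-alkene product is `CCC/C=C\CCC(=O)OC`. The E-alkene product is `CCC/C=C/CCC(=O)OC`. The chair E-alkene path is drawn from `C=C[C@@H](CCC)OC(=C)OC`, the other three from `C=C[C@H](CCC)OC(=C)OC`. These are mirror images, and either enantiomer can take any of the four paths.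

I have three questions. How high is each barrier? Within the E-alkene pair, which shape has the lower one? At each transition state, which of the two bonds has come further?

I fix my yardstick for the bonds now. The bond orders are of Wiberg's kind, in the IAO basis, at B3LYP-D3(BJ)/def2-SVP.

I begin with the chair that leads to the Z-alkene. The optimised structure has 2.50 Å for C7-C5 and 1.88 Å for O6-C1 at the transition state of the chair Z-alkene path. C7-C5 has covered 24% of the way to its product bond order, and O6-C1 has covered 48% of the way to its product bond order.

On to the second chair. I find 2.52 Å for C7-C5 and 1.87 Å for O6-C1 at the transition state of the chair E-alkene path. C7-C5 has covered 23% of the way to its product bond order, and O6-C1 has covered 47% of the way to its product bond order.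

Now the boats, Z-alkene to start. The calculation has 2.58 Å for C7-C5 and 1.91 Å for O6-C1 at the transition state of the boat Z-alkene path. C7-C5 has covered 22% of the way to its product bond order, and O6-C1 has covered 51% of the way to its product bond order.

The last boat leads to the E-alkene. I see 2.61 Å for C7-C5 and 1.89 Å for O6-C1 at the transition state of the boat E-alkene path. C7-C5 has covered 21% of the way to its product bond order, and O6-C1 has covered 50% of the way to its product bond order.

Energies come next, and I need a common zero. Barriers are counted from the reactant at its lowest located minimum; unless something else is named they are given in electronic energy, in the gas phase, at ωB97M-V/def2-TZVP//B3LYP-D3(BJ)/def2-SVP.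

I start with a barrier on the chair Z-alkene path of 27.0 kcal/mol in electronic energy above the reactant at its lowest located minimum at ωB97M-V/def2-TZVP//B3LYP-D3(BJ)/def2-SVP in the gas phase. Next comes a barrier on the chair E-alkene path of 24.0 kcal/mol in electronic energy above the reactant at its lowest located minimum at ωB97M-V/def2-TZVP//B3LYP-D3(BJ)/def2-SVP in the gas phase. Then I have a barrier on the boat Z-alkene path of 27.9 kcal/mol in electronic energy above the reactant at its lowest located minimum at ωB97M-V/def2-TZVP//B3LYP-D3(BJ)/def2-SVP in the gas phase. The fourth entry is a barrier on the boat E-alkene path of 26.7 kcal/mol in electronic energy above the reactant at its lowest located minimum at ωB97M-V/def2-TZVP//B3LYP-D3(BJ)/def2-SVP in the gas phase.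

What lies between the two sides of each path? I write down a reaction energy of -34.1 kcal/mol in electronic energy between the separate, relaxed molecules of the two sides at ωB97M-V/def2-TZVP//B3LYP-D3(BJ)/def2-SVP in the gas phase on the chair Z-alkene path. Beside it stands a reaction energy of -35.1 kcal/mol in electronic energy between the separate, relaxed molecules of the two sides at ωB97M-V/def2-TZVP//B3LYP-D3(BJ)/def2-SVP in the gas phase on the chair E-alkene path. Then comes a reaction energy of -33.9 kcal/mol in electronic energy between the separate, relaxed molecules of the two sides at ωB97M-V/def2-TZVP//B3LYP-D3(BJ)/def2-SVP in the gas phase on the boat Z-alkene path. I also have a reaction energy of -35.1 kcal/mol in electronic energy between the separate, relaxed molecules of the two sides at ωB97M-V/def2-TZVP//B3LYP-D3(BJ)/def2-SVP in the gas phase on the boat E-alkene path.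

Now I settle the pair that shares the E-alkene, chair against boat. The chair E-alkene path is favoured over the boat E-alkene path, of the paths computed. From the boat E-alkene path to the chair E-alkene path the barrier in electronic energy above the reactant at its lowest located minimum at ωB97M-V/def2-TZVP//B3LYP-D3(BJ)/def2-SVP in the gas phase goes down by 2.7 kcal/mol, from 26.7 kcal/mol to 24.0 kcal/mol.

I put the remaining paths beside these. From the chair Z-alkene path to the chair E-alkene path the barrier in electronic energy above the reactant at its lowest located minimum at ωB97M-V/def2-TZVP//B3LYP-D3(BJ)/def2-SVP in the gas phase goes down by 3.0 kcal/mol, from 27.0 kcal/mol to 24.0 kcal/mol. The barrier in electronic energy above the reactant at its lowest located minimum at ωB97M-V/def2-TZVP//B3LYP-D3(BJ)/def2-SVP in the gas phase on the boat E-alkene path, 26.7 kcal/mol, and that on the chair Z-alkene path, 27.0 kcal/mol, are about the same. The barrier in electronic energy above the reactant at its lowest located minimum at ωB97M-V/def2-TZVP//B3LYP-D3(BJ)/def2-SVP in the gas phase on the chair Z-alkene path, 27.0 kcal/mol, and that on the boat Z-alkene path, 27.9 kcal/mol, are about the same. Over all four, the lowest barrier in electronic energy above the reactant at its lowest located minimum at ωB97M-V/def2-TZVP//B3LYP-D3(BJ)/def2-SVP in the gas phase in the series is 24.0 kcal/mol, on the chair E-alkene path. I note a range of 3.9 kcal/mol between the lowest and the highest value of the barrier in electronic energy above the reactant at its lowest located minimum at ωB97M-V/def2-TZVP//B3LYP-D3(BJ)/def2-SVP in the gas phase in the series.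

What sets the four transition states apart? I go back to the forming bond. In rising order of the length of C7-C5 at the transition state: the chair Z-alkene path, 2.50 Å, and the chair E-alkene path, 2.52 Å, about the same; the boat Z-alkene path, 2.58 Å, and the boat E-alkene path, 2.61 Å, about the same.

Which bond has come further in each chair? At the transition state of the chair Z-alkene path, C7-C5 is less advanced than O6-C1. Also, at the transition state of the chair E-alkene path, O6-C1 is further along than C7-C5.

And in each boat? O6-C1 is further along than C7-C5 at the transition state of the boat Z-alkene path. Also, at the transition state of the boat E-alkene path, C7-C5 is less advanced than O6-C1.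

Where do the saddle points stand along the way? The transition state is early in all four paths.

One check remains, on the E-alkene pair at the level of the geometries. I have a barrier on the chair E-alkene path of 19.1 kcal/mol in electronic energy above the reactant at its lowest located minimum at B3LYP-D3(BJ)/def2-SVP in the gas phase. Beside it stands a barrier on the boat E-alkene path of 21.1 kcal/mol in electronic energy above the reactant at its lowest located minimum at B3LYP-D3(BJ)/def2-SVP in the gas phase.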